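The reactant side as drawn holds a carboxylic acid whose quaternary carbon bears two methyl groups and a hydroxymethyl group, together with a hydrogen molecule: `C[C:1](C)([C:2](O)=[O:8])[CH2:5]O.[H][H]>>C[CH:1](C)[C:2](O)([OH:8])[CH2:5]O`. On the product side stands a geminal diol. Three bonds form, C1-Ha, O8-Hb and C2-C5, and two break, Hb-Ha and C1-C5; the reacting atoms make a ring of six at the transition state. In the calculation, the reactant end of the path is one complex in which the two partners lie side by side.

Reactant end of the path, transition state, product end: in that order, the Wiberg orders (IAO basis, at B3LYP-D3(BJ)/def2-SVP) of the bonds that change: C1-Ha 0.00, 0.16, 0.93; O8-Hb 0.00, 0.18, 0.86; C2-C5 0.01, 0.72, 0.95; Hb-Ha 1.00, 0.74, 0.00; C1-C5 0.96, 0.14, 0.00; C2-O8 1.75, 1.21, 0.94.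

C1-C5 joins the quaternary carbon to the methylene carbon of the hydroxymethyl group, and C1-Ha puts one atom of the hydrogen molecule in that group's place; at the transition state C1-C5, which breaks, has gone through 86% of its change in bond order, the most among the bonds that form or break, and C1-Ha, which forms, through 17%, the least.

Again reactant end, transition state, product end of the path: the named atoms' IAO charges, at B3LYP-D3(BJ)/def2-SVP, in e: Ha -0.01, -0.09, 0.11; Hb 0.01, 0.10, 0.34; O8 -0.46, -0.61, -0.55; C2 0.53, 0.40, 0.39; C5 -0.02, -0.02, -0.04; C1 -0.01, 0.19, -0.10.

C1 is the carbon that carries the two methyl groups, bonded to the carboxyl carbon on both sides of the drawing. By the computed charges, C1 is more positive at the transition state than at either end of the path: by 0.20 e than at the reactant end, by 0.29 e than at the product end. O8 is the carbonyl oxygen of the acid and C2 the carboxyl carbon to which it is doubly bonded as drawn; among the named atoms O8 and C2 have become more negative on the way to the transition state, by 0.15 e and 0.13 e, more than any other. For the acid and the hydrogen molecule taken as whole partners, neither partner's net charge reaches 0.05 e at the transition state.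

Reactant end of the path, transition state, product end: in that order, the sum of the Wiberg orders of the changing bonds that end at one atom: C1 (C1-Ha and C1-C5): 0.96, 0.30, 0.93, the transition state's the lowest of the three; O8 (O8-Hb and C2-O8): 1.75, 1.39, 1.80, the transition state's the lowest of the three; C2 (C2-C5 and C2-O8): 1.76, 1.93, 1.89, the transition state's neither the lowest nor the highest of the three by as much as 0.10.

Of every 100 labelled carbon and hydrogen atoms, in the steps computed for this set as this one was, that have two or more changing bonds and are more positive at the transition state than at either end of the path, the sum of these bonds' orders is lowest at the transition state, by 0.10 or more against both ends, in 84, neither lowest nor highest by that much in 15, and highest in 1; C1 is one of the 84 with the lowest sum at the transition state.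

For this exchange of the hydroxymethyl group at C1 against hydrogen, the calculation gives a barrier of 81.0 kcal/mol in electronic energy above the separated molecules at ωB97M-V/def2-TZVP//B3LYP-D3(BJ)/def2-SVP in the gas phase.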